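The forecaster thought of a group transfer of the retro-ene kind on seeing these structures. Let us keep that thought on one side of the board for a moment and draw what we have, so that everybody can point at the same atoms.

The reactant is `[H]/N=[C:5]([C:1](=O)O)/[CH:3]=[CH:8]\[CH3:2]`. C5 is the imine carbon. It carries the carboxyl carbon C1 on one side and the alkene carbon C3 on the other. C3 is doubly bonded to C8, and C8 carries the methyl carbon C2, one of whose hydrogens is H2. On the product side we have two molecules, `N=[C:5]=[CH:3][CH:8]=[CH2:2]` and `O=[CH:1]O`. Setting the drawings side by side, we see what has to change. C2-H2 breaks and C1-C5 breaks, while C1-H2 forms. Along the carbon chain, C2-C8 rises to a double bond, C3-C8 drops to a single bond, and C5-C3 rises to a double bond. The reacting atoms C1, H2, C2, C8, C3 and C5 form a ring of six atoms at the transition state.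

Now back to the forecast, which was made from the drawings alone. The forecaster mistook C2, which is allylic, for a plain methyl carbon, and reasoned that such a carbon should be a poor donor of hydrogen. It reasoned that the carboxyl carbon would be reluctant to take up H2 while C1-C5 was still partly intact. The forecaster argued that C1-C5 would be strengthened by conjugation of the imine with the carboxyl group, and that the new cumulated double bond would repay its loss only in part. The forecaster thought that neither the imine nitrogen nor the acid group would be of help. The forecaster concluded that each of these features should add to the barrier.

On the geometry, the forecaster reasoned that a strong C1-C5 bond should make the transition state resemble the products. It expected C1-C5 to be stretched beyond a normal single bond there, and it expected C1-H2 to be largely formed. The forecaster pictured H2 closer to C1 than to C2, so it guessed a late transition state.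

The energies are electronic energies at B3LYP-D3/TZVP in the gas phase, each side as the set optimised it, each molecule on its own: the energies and the saddle point come from the RGD1 data set, which assigned the saddle point to this reaction with a trained classifier and reports no path followed from it at a DFT level. Ours are the bond orders (Wiberg, IAO basis) and the IAO charges, at B3LYP-D3(BJ)/def2-SVP on the set's geometries.

We begin at the hydrogen, which has two carbon partners in the picture of the saddle point. For its new bond to the carboxyl carbon the optimised structure shows a C1-H2 distance of 1.39 Å at the transition state. The forecast of 1.45 Å for C1-H2 was 0.06 Å too long, which counts as a hit. Setting the two bonds to hydrogen side by side, C1-H2 at the transition state, 1.39 Å, and C2-H2, 1.38 Å, are about the same.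

Next we turn to the carbon-carbon bond that ties the acid group to the imine carbon. Here the calculation finds a C1-C5 distance of 2.21 Å at the transition state. For this distance, the forecast of 2.15 Å for C1-C5 was 0.06 Å too short, which counts as a hit.

Lengths are one measure, and the bond orders are another. Around the hydrogen we have a C1-H2 bond order of 0.44 and a C2-H2 bond order of 0.45. The bond to the acid group has a C1-C5 bond order of 0.29. The three bonds of the carbon chain show a C2-C8 bond order of 1.35, a C3-C8 bond order of 1.47 and a C5-C3 bond order of 1.33.

How far has each forming or breaking bond come in its change? C1-H2 has made 50% of its change in bond order, and C2-H2 has made 53% of its change in bond order. C2-H2 and C1-H2 are about equally far along at the transition state. C1-C5 has made 69% of its change in bond order at the transition state. The three forming and breaking bonds have made 57% of their change in bond order on average. On the look of the saddle point, the blind forecast that the transition state would be late does not hold: the transition state is central.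

That leaves the energies, which we write at the bottom of the board. Across the whole step the calculation gives a 29.2 kcal/mol reaction energy. The back reaction has a 32.1 kcal/mol reverse barrier above the separate products. In the forward direction we have a barrier of 61.3 kcal/mol above the reactant. The blind forecast of 58.0 kcal/mol for the barrier was 3.3 kcal/mol too low.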